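The formyl member: `C/[C:2](C1OCCO1)=[S+:3]\[O-:9].O=C[CH:1]=[CH2:8]>>C[C@@:2]1(C2OCCO2)[S:3][O:9][CH2:8][C@@H:1]1C=O`

The methyl member: `C/[C:2](C1OCCO1)=[S+:3]\[O-:9].C[CH:1]=[CH2:8]>>C[C@:2]1(C2OCCO2)[S:3][O:9][CH2:8][C@H:1]1C`

Taken from left to right as drawn, the one reaction is a 1,3-dipolar cycloaddition of a sulfine (a thiocarbonyl oxide) to an alkene and so is the other.

Same starting dipole in both members: the sulfine, where C2 is double-bonded to S3, and O9 hangs on S3 by a single bond, with a positive formal charge on S3 and a negative one on O9. C2 also carries a dioxolane ring and a methyl group; note to self, that methyl is not the varied group. The other molecule on the left-hand side is an alkene with the double bond C1-C8, and C8 is a bare methylene end. The right-hand side of each member is one molecule, built on a five-membered ring of C2, S3, O9, C8 and C1. Two bonds are new there: C2-C1 and O9-C8. C2-S3 drops to a single bond, C1-C8 drops to a single bond, and the formal charges on S3 and O9 are gone. The changed group sits on C1: a formyl group in the formyl member, a methyl group in the methyl member. On the left-hand side, that puts it on an alkene carbon. On the right-hand side, it stands on a ring carbon bonded to C2 and C8, so on both sides it sits on an atom whose bonds change.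

Right-hand side less left-hand side, taken between the separate, relaxed molecules of the two sides: that is either member's reaction energy; only the level changes; the reaction energies stay electronic and in the gas phase; which member has the lower, that is the more negative, reaction energy is said only for differences above 1.0 kcal/mol; at neither level is a structure relaxed again: reactants and products stand as optimised at B3LYP-D3(BJ)/def2-SVP.

At B3LYP/def2-SVP the reaction energy of the formyl member is -30.1 kcal/mol and that of the methyl member -34.3 kcal/mol; the two differ by 4.2 kcal/mol, with the methyl member the lower.

Taken at B3LYP-D3(BJ)/def2-SVP, the reaction energy is -39.6 kcal/mol in the formyl member's case and -43.3 kcal/mol in the methyl member's; the methyl member's reaction energy is the lower of the two, by 3.7 kcal/mol.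

Subtracting the formyl member's reaction energy from the methyl member's gives the energy of a formal exchange: the methyl member's reaction forwards, the formyl member's backwards.

From B3LYP/def2-SVP to B3LYP-D3(BJ)/def2-SVP, -9.5 kcal/mol is the shift of the formyl member's reaction energy and -9.0 kcal/mol that of the methyl member's; the difference between the two changes by 0.5 kcal/mol, from -4.2 kcal/mol to -3.7 kcal/mol.

From 376 reactions of this class 480 pairs were formed and counted: one reaction energy shifts by 9.4 kcal/mol and a pair's difference by 0.5 kcal/mol (median sizes); in eight pairs out of ten the difference changes by 1.2 kcal/mol at most; for the 372 pairs that can be ranked at B3LYP/def2-SVP, the ranking at B3LYP-D3(BJ)/def2-SVP is the same in 347, reversed in none and too close to call in 25; this pair was itself counted.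

Looking ahead to the next pair of this class, the difference at B3LYP-D3(BJ)/def2-SVP can be put equal to the one at B3LYP/def2-SVP, a rule that is off by 1.2 kcal/mol or less eight times out of ten; of the 372 ranked pairs the ranking survives in 347; the 0.5 kcal/mol of a difference compares with 9.4 kcal/mol for a reaction energy on its own: at least double; the accuracy of either level is not what these counts test.

Carried over unchanged, this pair's difference would be off by 0.5 kcal/mol, within the 1.2 kcal/mol allowed; the ranking is the same both times: the methyl member lies lower at B3LYP/def2-SVP and at B3LYP-D3(BJ)/def2-SVP.

How often such an estimate holds was counted on some computed cases of the class; for further cases it may hold less often.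

Oxidised sulfur needs a larger basis than def2-SVP. On the same geometries the more reliable ωB97M-V/def2-TZVP gives reaction energies of -31.0 kcal/mol for the formyl member and -35.1 kcal/mol for the methyl member.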